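`CC(=O)[CH:1]=[N+:6]=[N-:4].CS[C:2](C)=[CH2:9]`

The ring in which the bonds change holds five atoms, C1, N6 and N4 from the diazo compound and C2 and C9 from the alkene, and in the transition state that contains it the acetyl carbonyl group is s-cis to the reacting C1-N6 double bond. The diazo compound is diazoacetone, `CC(=O)[CH:1]=[N+:6]=[N-:4]`. Its chain of three atoms runs from C1 through N6 to N4, with a formal positive charge on N6 and a formal negative charge on N4. C1 carries one hydrogen and an acetyl group, whose carbonyl carbon is bonded directly to C1 and stands outside the chain. The alkene, `CS[C:2](C)=[CH2:9]`, is a propene with a methylthio group. C2 bears that group, attached through sulfur, and a methyl group, and a double bond joins it to C9, a methylene end with two hydrogens and no other substituent.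

Two bonds form in this step: C1-C2 forms between the diazo carbon and the substituted alkene carbon, and N4-C9 forms between the terminal nitrogen and the methylene end. In the same step, C1-N6 drops to a single bond and C2-C9 drops to a single bond. A double bond joins N6 and N4 in the drawings of both the diazo compound and the product, and the formal charges are gone from the product.

The product, `CS[C@:2]1(C)[CH2:9][N:4]=[N:6][C@@H:1]1C(C)=O`, is a pyrazoline, a five-membered ring with three carbons and two adjacent nitrogens. Going round it, C1 is bonded to N6, N6 to N4, N4 to C9, C9 to C2, and C2 back to C1. The acetyl group stays on C1, a ring carbon that keeps its one hydrogen. The methylthio and methyl groups both stay on C2, which carries no hydrogen. C9 is the ring's methylene, between C2 and N4. C1 and C2 are neighbours, so the carbon with the acetyl group stands beside the carbon with the sulfur; both are stereocentres, and the drawn product specifies the configuration at each.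

This reaction's class has a card, which rests on 55 reactions of our own computing; each is, as drawn, a 1,3-dipolar cycloaddition of a diazo compound to an alkene, and has a path that joins its two ends; all of them are computed here along the path that bonds the substituted carbon of the alkene to the carbon end of the dipole, pair a diazo compound with a 1,1-disubstituted alkene, and vary in the group on the diazo carbon and in the second group on the carbon that bears a methyl group. Energies are electronic energies at ωB97M-V/def2-TZVP//B3LYP-D3(BJ)/def2-SVP in the gas phase; a barrier counts from the separated molecules. The card's barriers have a median of 18.8 kcal/mol; eight of ten lie between 13.5 kcal/mol and 24.3 kcal/mol. The card's test on itself: each member is left out in turn and given the median of the others; the mean absolute error is 3.3 kcal/mol, and 47% of the estimates lie within two kcal/mol. For this reaction the estimate, the median of the other members, is 18.7 kcal/mol. Calculated, the barrier is 25.4 kcal/mol. Among the card's barriers this one lies over the upper end of the span that holds eight of ten. The estimate came out 6.7 kcal/mol too low, a miss larger than the card's mean error of 3.3 kcal/mol. At the saddle point, C1-C2 measures 2.23 Å to 2.31 Å in eight of ten of the card's reactions, 2.27 Å by the card's estimate and 2.30 Å in the calculation; N4-C9 measures 2.04 Å to 2.27 Å in eight of ten of the card's reactions, 2.13 Å by the card's estimate and 2.05 Å in the calculation. As judged by how far its bonds have changed, the saddle point is central.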